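Look at the two structures with me, and begin where the forecaster began. The forecaster thought at once of a shift around a closed loop of the reacting atoms, with no intermediate on the way. You can follow that on the drawing yourself. The starting ether is `N#Cc1cccc([C@H:1]([C:8]#[CH:6])[O:2][CH:5]=[CH2:4])c1`, and it ends as `N#Cc1cccc([CH:1]=[C:8]=[CH:6][CH2:4][CH:5]=[O:2])c1`. C1 carries the aryl ring, the alkyne carbon C8 and the ether oxygen O2. O2 is bonded to C5, and C5 to the terminal carbon C4. The alkyne runs from C8 out to C6. In the product C4-C6 is a new bond, and O2-C1 is lost. Around them the vinyl ether has turned into an aldehyde, and the alkyne has turned into an allene. The reacting atoms at the transition state form a ring of six atoms.

What did the forecaster make of the substituents? The forecaster reasoned that the aryl ring on C1 would spread out whatever cationic or radical character appears there as the carbon-oxygen bond stretches. It reasoned that this should open up the breaking side of the ring and should bring the barrier below that of the parent ether. The cyano group stands meta to the point of attachment on the ring. The forecaster thought that from there it could pull only inductively, so that it should take away just a trace of that help. Then the alkyne end. The forecaster argued that the linear carbon C6 would have to bend toward C4, and that the new bond should therefore be long and weak at the saddle point. Finally the forecaster judged that the step should release free energy, with an aldehyde and an allene gained and an ether link given up. From that mixture it expected a transition state in the middle of the path.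

Now to the calculation, geometry before energy. Where do the two bonds stand at the saddle point? Take the new carbon-carbon bond: the optimised structure has C4-C6 measuring 2.42 Å at the transition state, against C4-C6 measuring 1.51 Å at the product end of the path. The blind forecast of 2.25 Å for C4-C6 at the transition state is 0.17 Å shorter than the calculated value. Turn to the ether bond. It starts with O2-C1 measuring 1.42 Å at the reactant end of the path, and the saddle point shows O2-C1 measuring 1.88 Å at the transition state. On this distance, the forecast of 1.98 Å for O2-C1 is 0.10 Å longer than the calculated value and counts as a hit.

Is this truly one saddle point with the right motion? The frequency analysis yields a single imaginary frequency of 423i cm-1. Within that mode, C4-C6 makes up 45% of the stretching of the two forming and breaking bonds in the imaginary mode, and O2-C1 makes up 55% of the stretching of the two forming and breaking bonds in the imaginary mode. As for the course of the reaction, the path runs in one stage.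

How high is the climb? You need the convention before the number: the level is ωB97M-V/def2-TZVP//B3LYP-D3(BJ)/def2-SVP in the gas phase and the energies are given in free energy (harmonic, 1 atm), unless something else is named; a barrier is counted from the reactant at its lowest located minimum. With that fixed, the calculation finds a barrier of 28.6 kcal/mol in free energy (harmonic, 1 atm) above the reactant at its lowest located minimum at ωB97M-V/def2-TZVP//B3LYP-D3(BJ)/def2-SVP in the gas phase. The blind forecast of 28.0 kcal/mol for the barrier in free energy (harmonic, 1 atm) above the reactant at its lowest located minimum at ωB97M-V/def2-TZVP//B3LYP-D3(BJ)/def2-SVP in the gas phase lies 0.6 kcal/mol under the calculated value and counts as a hit. On the other side of the hill stands a reaction energy in free energy (harmonic, 1 atm) between the separate, relaxed molecules of the two sides at ωB97M-V/def2-TZVP//B3LYP-D3(BJ)/def2-SVP in the gas phase that comes to -26.5 kcal/mol.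

One question is left for you: how far along the path does the saddle point sit? Distances alone do not tell you that, and bond orders serve here. A word on definitions: the charges are IAO charges and the bond orders are of Wiberg's kind, in the IAO basis, at B3LYP-D3(BJ)/def2-SVP. For the two bonds made and broken, the analysis assigns a bond order of 0.23 for C4-C6 at the transition state and a bond order of 0.45 for O2-C1. Expressed as progress, C4-C6 has made 23% of its change in bond order, whereas O2-C1 has made 52% of its change in bond order. O2-C1 is further along than C4-C6 at the transition state. The other four bonds of the ring have moved as well: you find a bond order of 1.34 for C5-O2 at the transition state and a bond order of 1.30 for C1-C8, and beside them a bond order of 1.58 for C4-C5 and a bond order of 2.55 for C8-C6. The evenness of all these changes is captured by a synchronicity of 0.62 at the transition state. For the making and breaking pair, the two forming and breaking bonds have made 38% of their change in bond order on average at the transition state. That brings us to the position of the saddle point: the blind forecast that the transition state would be central does not hold: the transition state is early.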